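Notes to self on this step, to reread slowly.

Start at the reactant end, where every bond is still as drawn: `C1CC1[N+:6](=[CH2:1])[O-:8].CCC[C:4]#[N:5]>>CCC[C:4]1=[N:5][CH2:1][N:6](C2CC2)[O:8]1`. Left partner first. C1 is a methylene carbon, double-bonded to N6. N6 carries the formal positive charge and also holds a cyclopropyl ring and O8, which carries the formal negative charge. That makes C1, N6 and O8 a chain of three atoms. Right partner: a straight propyl chain sits on C4, and C4 is triple-bonded to N5. There are no formal charges on this one.

As drawn, from left to right, this step is a 1,3-dipolar cycloaddition of a nitrone to a nitrile.

Now read the two sides against each other. Two bonds form, C1-N5 and O8-C4. They tie the ends of the chain to the two atoms of the triple bond. The product `CCC[C:4]1=[N:5][CH2:1][N:6](C2CC2)[O:8]1` holds a ring of five atoms, running C4, N5, C1, N6, O8. In that ring C1-N6 drops to a single bond, and C4 and N5 are left with a double bond between them. No formal charge remains on N6 or O8. The cyclopropyl ring stays on N6 and the propyl chain stays on C4.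

Two things are open for me: where the transition state lies on the path, and how high it stands.

Unless something else is named, an energy here is an electronic energy at B3LYP-D3(BJ)/def2-SVP in the gas phase, and a barrier is counted from the complex of the two partners. Charges are IAO charges and bond orders are Wiberg bond orders in the IAO basis.

Watch the pairs C1 with N5 and O8 with C4: at 51% of the stretch of the path in which the bonds change the electronic energy at B3LYP-D3(BJ)/def2-SVP in the gas phase is 18.2 kcal/mol above the complex of the two partners, with C1-N5 at 2.10 Å (bond order 0.34), O8-C4 at 1.92 Å (0.39).

Where does the transition state lie? The transition state comes at 54% of the stretch of the path in which the bonds change. How high does it stand? The calculation gives a barrier of 18.4 kcal/mol in electronic energy above the complex of the two partners at B3LYP-D3(BJ)/def2-SVP in the gas phase. Beside it goes a barrier of 20.3 kcal/mol in electronic energy above the complex of the two partners at ωB97M-V/def2-TZVP//B3LYP-D3(BJ)/def2-SVP in the gas phase. Is this transition state early or late? Judged by how far the bond changes have come, the transition state is early. The path has a single stage.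

Back to the same pairs, C1 with N5 and O8 with C4: at 96% of the stretch of the path in which the bonds change the electronic energy at B3LYP-D3(BJ)/def2-SVP in the gas phase is 10.3 kcal/mol below the complex of the two partners, with C1-N5 at 1.55 Å (bond order 0.94), O8-C4 at 1.43 Å (0.97).

The point at 96% of that stretch is not the path's end: its energy stands 7.8 kcal/mol above the minimum at the product end of the path. For the whole step the calculation finds a reaction energy in electronic energy between the minima at the two ends of the path at B3LYP-D3(BJ)/def2-SVP in the gas phase that comes to -18.1 kcal/mol.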